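In `CC(=O)O[C:3]1=[CH:7][C:1](=O)[C@H:4]1C#N>>CC(=O)O/[C:3]([CH:7]=[C:1]=O)=[CH:4]\C#N` an acetoxy group sits on C3, joined through its ester oxygen, and a cyano group sits on C4, the neighbouring ring carbon. The step drawn here, read from left to right, is an electrocyclic ring opening of a cyclobutenone to a vinylketene.

The reactant is a four-membered carbocycle with a ketone in the ring and one ring double bond. Going round the ring, C1 is the carbonyl carbon, bonded to C7 and C4. C7 bears one hydrogen and is doubly bonded to C3. C3 holds the acetoxy oxygen and closes the ring through its single bond to C4. C4 is the one saturated ring carbon: it bears one hydrogen and the cyano group, and it is the stereocentre of the reactant as drawn. The ester group and the cyano group keep all their own bonds on both sides of the arrow, and the hydrogens on C7 and C4 stay on those atoms.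

The C1-C4 bond breaks, and this one break opens the ring. C7-C3 drops to a single bond. C1-C7 rises to a double bond, and C3-C4 rises to a double bond. No bond forms between atoms that were apart in the reactant, so the chain of the product runs from C4 through C3 and C7 to C1.

In the product, C1 is a ketene carbon, doubly bonded to both C7 and its oxygen. C4 is an alkene carbon, so the stereocentre is gone, and across the new double bond at C3 the acetoxy oxygen and the cyano group stand on the same side as drawn.

Counted from the minimum at the reactant end of the path; in this class one molecule passes through the saddle point; all at B3LYP-D3(BJ)/def2-SVP in the gas phase, the geometries and harmonic frequencies too. The energy that vibrations keep at absolute zero, the zero-point energy, differs between starting point and saddle point: that difference is added. 15.5 kcal/mol in electronic energy, 14.0 kcal/mol with zero-point energy: a correction of -1.5 kcal/mol. In the 96 reactions counted for this class the median correction is -1.6 kcal/mol, four in five from -1.8 kcal/mol to -1.4 kcal/mol. A margin of 0.2 kcal/mol around the electronic barrier less 1.6 kcal/mol took in at least four in five of these reactions: keep it for a further reaction. What the median correction gives here, 13.9 kcal/mol, misses the computed 14.0 kcal/mol by 0.1 kcal/mol: inside the margin.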